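Let us look at what is on the board: `C=CC[N:6]=[N+:4]=[N-:2]` and `[CH:9]#[C:1]c1ccc(Cl)cc1`. In the azide an allyl group sits on N6, N4 stands in the middle of the nitrogen chain, and N2 at the other end carries no substituent. In the alkyne C1 carries the chlorophenyl ring and C9 carries a hydrogen.

Two new bonds must form, and the alkyne can meet the azide in two ways. We draw one of them: `C=CC[N:6]=[N+:4]=[N-:2].Clc1ccc([C:1]#[CH:9])cc1>>C=CC[n:6]1[n:4][n:2][c:1](-c2ccc(Cl)cc2)[cH:9]1`. Here N6-C9 forms and N2-C1 forms. In `C=CC[n:6]1[cH:9][c:1](-c2ccc(Cl)cc2)[n:2][n:4]1`, a ring of five atoms, C9 stands between the allyl-bearing N6 and the aryl-bearing C1. We call this the path with the substituted carbon at terminal nitrogen. We draw the other: `C=CC[N:6]=[N+:4]=[N-:2].Clc1ccc([C:1]#[CH:9])cc1>>C=CC[n:6]1[n:4][n:2][cH:9][c:1]1-c1ccc(Cl)cc1`. Here N6-C1 forms and N2-C9 forms. In `C=CC[n:6]1[n:4][n:2][cH:9][c:1]1-c1ccc(Cl)cc1` the allyl-bearing N6 and the aryl-bearing C1 are directly bonded. We call this the path with the substituted carbon at substituted nitrogen.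

What would one expect from these drawings alone? The forecaster reasoned that the allyl group would act as an ordinary alkyl group. It mistook N2 for the more nucleophilic end of the azide and N6 for the more electrophilic end, when in an azide the substituted nitrogen is the more nucleophilic and the terminal nitrogen the more electrophilic. The forecaster thought that orbital matching would slightly favour pairing N2 with C9 and N6 with C1. The forecaster argued that the aryl ring and the allyl group would work against that pairing from adjacent ring positions. The forecaster judged that these two effects would pull in opposite directions and that each would be small for a chlorine-substituted phenyl group. The forecaster judged that the two barriers would come out about the same, with a residual gap between them.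

What follows is electronic energy at ωB97M-V/def2-TZVP on geometries from B3LYP-D3(BJ)/def2-SVP in the gas phase, with each barrier counted from the separated molecules, wherever nothing else is named. The blind forecast that the two barriers would come out about the same does not hold: the barrier in electronic energy above the separated molecules at ωB97M-V/def2-TZVP//B3LYP-D3(BJ)/def2-SVP in the gas phase on the substituted carbon at substituted nitrogen path, 18.7 kcal/mol, is lower than that on the substituted carbon at terminal nitrogen path, 20.0 kcal/mol. As for the size of the separation, the blind forecast of 0.6 kcal/mol for the gap between the two barriers in electronic energy above the separated molecules at ωB97M-V/def2-TZVP//B3LYP-D3(BJ)/def2-SVP in the gas phase came out 0.7 kcal/mol too small.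

Now we walk each path to its transition state, where the reacting atoms form a ring of five atoms. By bond order is meant the Wiberg bond order in the IAO basis, by charge the IAO charge, at B3LYP-D3(BJ)/def2-SVP.

Take the path that joins C1 to N2. In the calculation, N6-C9 has made 23% of its change in bond order at the transition state of the substituted carbon at terminal nitrogen path, and N2-C1 has made 20% of its change in bond order. N6-C9 and N2-C1 are about equally far along at the transition state of the substituted carbon at terminal nitrogen path. The alkyne carbons carry charge there too: the optimised structure has C9 with a charge of -0.19 e at the transition state of the substituted carbon at terminal nitrogen path and C1 with a charge of -0.06 e.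

Now take the path that joins C1 to N6. Computed for this one, N6-C1 has made 20% of its change in bond order at the transition state of the substituted carbon at substituted nitrogen path, and N2-C9 has made 24% of its change in bond order. N2-C9 and N6-C1 are about equally far along at the transition state of the substituted carbon at substituted nitrogen path. Its optimised structure has C9 with a charge of -0.21 e at the transition state of the substituted carbon at substituted nitrogen path and C1 with a charge of -0.02 e.

On the two nitrogen ends, the two paths are about the same in the charge on N6 and the charge on N2, all at the transition state. The transition state is early in both paths.

We can now set the two barriers against each other. In the calculation, the barrier in electronic energy above the separated molecules at ωB97M-V/def2-TZVP//B3LYP-D3(BJ)/def2-SVP in the gas phase of the substituted carbon at terminal nitrogen path lies 1.3 kcal/mol above that of the substituted carbon at substituted nitrogen path. The substituted carbon at substituted nitrogen path is favoured over the substituted carbon at terminal nitrogen path, of the paths computed.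

For the products, the reaction energy in electronic energy between the separate, relaxed molecules of the two sides at ωB97M-V/def2-TZVP//B3LYP-D3(BJ)/def2-SVP in the gas phase on the substituted carbon at substituted nitrogen path, -74.8 kcal/mol, is higher than that on the substituted carbon at terminal nitrogen path, -75.9 kcal/mol. One more entry goes on the board: the barrier in electronic energy above the separated molecules at B3LYP-D3(BJ)/def2-SVP in the gas phase on the substituted carbon at terminal nitrogen path, 14.1 kcal/mol, is higher than that on the substituted carbon at substituted nitrogen path, 12.8 kcal/mol.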